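`CC(C)[C:1](=O)[O:4]/[CH:3]=[CH:5]\[CH:2]=[N:7]\C>>CC(C)[C:1](=O)[N:7](C)/[CH:2]=[CH:5]\[CH:3]=[O:4]`

`C[Si](C)(C)C[C:1](=O)[O:4]/[CH:3]=[CH:5]\[CH:2]=[N:7]\C>>C[Si](C)(C)C[C:1](=O)[N:7](C)/[CH:2]=[CH:5]\[CH:3]=[O:4]`

As drawn, from left to right, either reaction is a 1,5-shift of an acyl group from oxygen to nitrogen.

Both members carry the same backbone. The isopropyl member and the (trimethylsilyl)methyl member each start from an enol ester: O4 is bonded to C3 and to the acyl carbon C1, which also carries a carbonyl oxygen. C3 is double-bonded to C5, C5 is singly bonded to C2, and C2 is double-bonded to N7, an imine nitrogen that bears a methyl group. In both reactions the new bond N7-C1 forms and O4-C1 breaks, so the acyl group passes from oxygen to nitrogen. Along the chain, C2-C5 rises to a double bond, C3-O4 rises to a double bond, N7-C2 drops to a single bond and C5-C3 drops to a single bond. The one group that is changed sits on C1, the very atom that gains one bond and loses another. In the isopropyl member C1 carries a carbon with two methyl groups and one hydrogen; in the (trimethylsilyl)methyl member it carries a methylene carbon bonded to a silicon with three methyl groups. Each product is an amide at N7, with a methyl group and the acyl group on that nitrogen, and an aldehyde at C3, with the C2-C5 double bond between them.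

Either member's barrier starts from the reactant at its lowest located minimum; no structure is optimised anew for either level: the geometries are those of B3LYP-D3(BJ)/def2-SVP; electronic energy and the gas phase apply to every barrier here; a gap is called only where it is larger than 1.0 kcal/mol.

At B3LYP-D3(BJ)/def2-SVP the barrier is 11.7 kcal/mol for the isopropyl member and 13.7 kcal/mol for the (trimethylsilyl)methyl member; the isopropyl member's is the lower by 2.0 kcal/mol.

For the isopropyl member the barrier at ωB97M-V/def2-TZVP is 14.5 kcal/mol, for the (trimethylsilyl)methyl member it is 16.7 kcal/mol, a gap of 2.2 kcal/mol with the isopropyl member as the lower.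

From B3LYP-D3(BJ)/def2-SVP to ωB97M-V/def2-TZVP the isopropyl member's barrier moves by +2.8 kcal/mol and the (trimethylsilyl)methyl member's by +3.0 kcal/mol; with its sign, as the (trimethylsilyl)methyl member's barrier less the isopropyl member's, the gap reads +2.0 kcal/mol and then +2.2 kcal/mol: a move of 0.2 kcal/mol.

For the 171 pairs counted in this class, which 150 reactions make up, a gap moves by 0.5 kcal/mol in the median where a barrier moves by 2.8 kcal/mol (sizes alone), and by 1.2 kcal/mol or less in eight pairs of ten; 104 of the pairs have a gap that is called at B3LYP-D3(BJ)/def2-SVP: at ωB97M-V/def2-TZVP the order is kept in 94 of these, turned round in none and too close to call in 10; this pair is one of those counted.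

If a further pair of this class is in question, the estimate of the gap at ωB97M-V/def2-TZVP is the gap at B3LYP-D3(BJ)/def2-SVP, to within 1.2 kcal/mol in eight cases of ten; against a gap's 0.5 kcal/mol, a barrier's own median move is 2.8 kcal/mol: twice as much or more; these numbers are on the change of level alone, not on how true either level is.

The gap of this pair moves by 0.2 kcal/mol, which lies within the 1.2 kcal/mol that covers eight cases of ten; the order of the two holds, with the isopropyl member the lower at B3LYP-D3(BJ)/def2-SVP as at ωB97M-V/def2-TZVP.

How often such an estimate holds was counted on some computed cases of the class; for further cases it may hold less often.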